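Student: How high is the barrier of this step, and how far does the number differ from one level of theory to the next?

Tutor: Start from the step as drawn: `CCC/[CH:6]=[N+:2]1/CCC(=O)[N-:3]1.C[CH:5]=[O:9]>>CCC[C@H:6]1[N:2]2CCC(=O)[N:3]2[C@@H:5](C)[O:9]1`. Look at the atoms that react and at what sits on them. C6 carries a propyl chain and one hydrogen, and it is double-bonded to N2, the ring nitrogen with the formal positive charge. N3 has the formal negative charge. It is bonded to N2 and to the carbonyl carbon of the five-membered ring, whose remaining two atoms are methylene groups. In the partner, C5 carries a methyl group and one hydrogen, and O9 is its carbonyl oxygen. Two bonds form, C6-O9 and N3-C5, and they close a new five-membered ring around N2 and N3. C6-N2 drops to a single bond, and O9-C5 drops to a single bond as well.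

The step drawn here, read from left to right, is a 1,3-dipolar cycloaddition of an azomethine imine to a carbonyl group.

The transition state in this calculation has the exo shape. The saddle point and the minima on both sides were optimised at B3LYP-D3(BJ)/def2-SVP, and every other level we meet is a single point on those geometries. Two questions are open now. How high is the barrier at the level of the geometry, and what do the other levels give on those structures? The level is B3LYP-D3(BJ)/def2-SVP in the gas phase, the energies are given in electronic energy and a barrier is counted from the separated molecules, unless something else is named.

Our starting value is a 3.3 kcal/mol barrier at B3LYP-D3(BJ)/def2-SVP in the gas phase, in electronic energy, above the separated molecules. For the step as a whole, the calculation arrives at a reaction energy of -24.9 kcal/mol at B3LYP-D3(BJ)/def2-SVP in the gas phase, in electronic energy, between the separate, relaxed molecules of the two sides.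

Now keep the basis set and change the functional. On the same geometries we get an 11.3 kcal/mol barrier at B3LYP/def2-SVP//B3LYP-D3(BJ)/def2-SVP in the gas phase, in electronic energy, above the separated molecules. The step as a whole comes to a reaction energy of -18.5 kcal/mol at B3LYP/def2-SVP//B3LYP-D3(BJ)/def2-SVP in the gas phase, in electronic energy, between the separate, relaxed molecules of the two sides. Set against our starting value, from B3LYP-D3(BJ)/def2-SVP to B3LYP/def2-SVP//B3LYP-D3(BJ)/def2-SVP the barrier, counted from the separated molecules, rises by 8.0 kcal/mol; both barriers are in electronic energy in the gas phase.

Next, keep that functional and change the basis set. On those geometries we now have an 11.2 kcal/mol barrier at B3LYP/6-31G(d)//B3LYP-D3(BJ)/def2-SVP in the gas phase, in electronic energy, above the separated molecules. Beside it stands a reaction energy of -17.4 kcal/mol at B3LYP/6-31G(d)//B3LYP-D3(BJ)/def2-SVP in the gas phase, in electronic energy, between the separate, relaxed molecules of the two sides. Against the starting value once again, from B3LYP-D3(BJ)/def2-SVP to B3LYP/6-31G(d)//B3LYP-D3(BJ)/def2-SVP the barrier, counted from the separated molecules, rises by 7.9 kcal/mol; both barriers are in electronic energy in the gas phase.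

One combination remains: the functional of the geometry's own level with a third basis set. There we find a 9.0 kcal/mol barrier at B3LYP-D3(BJ)/def2-TZVP//B3LYP-D3(BJ)/def2-SVP in the gas phase, in electronic energy, above the separated molecules. For the whole step this level has a reaction energy of -16.3 kcal/mol at B3LYP-D3(BJ)/def2-TZVP//B3LYP-D3(BJ)/def2-SVP in the gas phase, in electronic energy, between the separate, relaxed molecules of the two sides. The last comparison with the starting value is this: from B3LYP-D3(BJ)/def2-SVP to B3LYP-D3(BJ)/def2-TZVP//B3LYP-D3(BJ)/def2-SVP the barrier, counted from the separated molecules, rises by 5.7 kcal/mol; both barriers are in electronic energy in the gas phase. Outside that comparison, for steps of this kind the more reliable ωB97M-V/def2-TZVP puts the reaction energy about 13 kcal/mol lower than B3LYP-D3(BJ)/def2-TZVP does, which would make it about -29 kcal/mol for this step. ωB97M-V/def2-TZVP also gives this step a barrier of 4.9 kcal/mol, though there it is not clearly the better level.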